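`C[C:1]#[N+:3][C-:8](CC#N)[CH:9]=[CH2:4]`

C8 carries a cyanomethyl group and the vinyl group made up of C9 and C4, and C1, two atoms along from C8 through N3, carries a methyl group: `C[C:1]#[N+:3][C-:8](CC#N)[CH:9]=[CH2:4]>>C[C:1]1=[N:3][C:8](CC#N)=[CH:9][CH2:4]1`. The step drawn here, read from left to right, is a 1,5-electrocyclisation of a C-vinyl nitrile ylide. The reactant is an open chain with formal charges of opposite sign on neighbouring atoms, plus on N3 and minus on C8, a triple bond between C1 and N3, and a double bond between C9 and C4, whose end carbon C4 is a methylene. The product is an uncharged five-membered ring with one nitrogen atom in it. The new bond is C1-C4, which joins the methyl-bearing carbon to the methylene end of the vinyl group and closes the ring. No pair of atoms loses its bond entirely. C1-N3 drops to a double bond, C9-C4 drops to a single bond, and C8-C9 rises to a double bond. The formal charges on N3 and C8 are gone on the product side. Throughout this class one molecule becomes another; a single level serves throughout, B3LYP-D3(BJ)/def2-SVP in the gas phase, for geometries and harmonic frequencies too; each reaction energy is the difference between the reactant and the product, each at its lowest located minimum: what the product side has, less what the reactant side has. In electronic energy the reaction energy is -43.8 kcal/mol, with zero-point energy -42.1 kcal/mol: this step's correction comes to +1.7 kcal/mol. The correction is a change in zero-point energy, the energy that every vibration keeps even at absolute zero: no molecule is gained or lost here, so the correction reflects stiffer or softer vibrations, not more or fewer of them. Whatever the class, over 14,077 computed steps in which one molecule becomes another, the largest with 26 non-hydrogen atoms, the median of the corrections is 0.0 kcal/mol and four in five fall between -0.9 kcal/mol and +1.8 kcal/mol; for a step whose class is not counted, that gives: the electronic reaction energy as it stands, margin 1.8 kcal/mol. In this one class 99 steps are counted: median correction +1.9 kcal/mol, four fifths of them between +1.6 kcal/mol and +2.1 kcal/mol; this step's own correction lies inside that range. The reaction energy with zero-point energy of a further step of this class is estimated by its electronic reaction energy plus 1.9 kcal/mol, the margin being 0.3 kcal/mol, that range's farthest reach from its median; it is the correction's spread that the margin measures: how accurate the reaction energy is at this level is another matter. Worked on this step, the rule by the count of molecules keeps -43.8 kcal/mol; computed: -42.1 kcal/mol; 1.7 kcal/mol apart, inside the count's margin of 1.8 kcal/mol. With the class known, -43.8 kcal/mol plus 1.9 kcal/mol comes to -41.9 kcal/mol, which leaves 0.2 kcal/mol to the computed -42.1 kcal/mol, inside the class's margin of 0.3 kcal/mol; the nearer estimate is the class's. On the same geometries the more reliable ωB97M-V/def2-TZVP gives this step an electronic reaction energy of -53.9 kcal/mol.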